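`CC(C)(C)c1ccc(-c2c[cH:5][c:2]([C:3]([N:1]3[CH2:6]CNC[CH2:7]3)=[O:4])o2)cc1`

A: Around the bond in question, C3 carries O4 and the furan carbon C2, while N1 carries the methylenes C6 and C7 of a diamine ring. C2 has C5 and the furan oxygen as its ring neighbours.

B: Here is the whole molecule: `CC(C)(C)c1ccc(-c2c[cH:5][c:2]([C:3]([N:1]3[CH2:6]CNC[CH2:7]3)=[O:4])o2)cc1`. The diamine ring holds a second nitrogen opposite N1, with a hydrogen on it. Across the furan from C2, the carbon beside the oxygen carries a benzene ring, and that ring bears a tert-butyl group at its far end.

A: What happens at C3-N1?

B: What happens here is a rotation around the bond from carbon to nitrogen of a tertiary amide.

A: Which atoms trade positions?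

B: C6 and C7 trade places: C6 is on the side of O4 at the start, C7 at the end.

A: What supplied the figures?

B: The origin of both geometries and energies is OrbMol v2 (a neural network potential).

A: The forecaster, holding only the drawing and the motion, saw C6 and C7 as members of one symmetric ring and judged that swapping them left an equivalent structure, apart from stray differences as the ring or furan relaxed. The barrier was pictured as the price of pulling the lone pair on N1 out of overlap with the carbonyl C3-O4. At the top, the forecaster imagined the ring at N1 standing roughly perpendicular to the amide plane, with N1 turning pyramidal. The electron-rich furan seemed to compete with N1 for the carbonyl, and the crowding of a ring methylene against C5 or the furan oxygen seemed to ease on the way up, which together pulled the estimate below that of a simple dialkyl amide. The remote aryl and tert-butyl groups were given little weight beyond slightly enriching the furan. With nothing around the molecule in the gas phase to stabilise the polar amide, the forecaster trimmed the barrier further. The C3-N1 bond was pictured as losing its partial double-bond character and ending near a single bond at the top.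

B: Barriers start from the starting minimum, in gas-phase electronic energy. The path makes a climb of 13.9 kcal/mol to the saddle point. The path was followed from one starting conformer.

A: And the verdict on that figure?

B: The forecast of 14.0 kcal/mol for the barrier came out 0.1 kcal/mol too high. The path also holds a return barrier of 12.7 kcal/mol. The step ends 1.2 kcal/mol above its start.

A: And the forecast for that gap?

B: For end minus start the forecast came to 0.0 kcal/mol, 1.2 kcal/mol too low. C6 and C7 are alike in the drawing, so any gap between the ends comes from the shape of the rest.

A: What does the bond itself do?

B: C3-N1 moves from 1.36 Å through 1.43 Å at the transition state to 1.36 Å. The guess of 1.45 Å for the axis at the saddle point lay 0.02 Å too long.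

A: And the carbonyl side?

B: C3-O4 is 1.21 Å at the saddle, against 1.22 Å at the start and 1.22 Å at the end. At the start C3-C2 is 1.48 Å, at the saddle point 1.46 Å, at the end 1.48 Å.

A: How does the furan sit against the carbonyl?

B: The tilt about C2-C3, counted from flat, moves from about 25° through about 0° at the transition state to about 10°.

A: What happens at the nitrogen?

B: The total of the bond angles around N1 reads about 335° at the transition state, against 359° at the start and 359° at the end.

A: And the torsions?

B: The torsion O4-C3-N1-C7 is about 160° at the start, 62° at the transition state and about -5° at the end. The dihedral angle O4-C3-N1-C6 is about -5° at the start, -61° at the transition state and about -170° at the end. At the saddle point both groups on N1 lean toward O4, one on each face of the carbonyl plane.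

A: Which level stands behind these energies?

B: The potential approximates ωB97M-V in def2-TZVPD.

A: Is that the whole route across?

B: Only one of the two paths over the top was computed.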